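When someone quotes "the barrier" for a step like this one, which number do they mean?

Let us begin with the drawing, because everything else hangs on it: `C[C:1]1=[C:7](Br)[CH2:6][C:9](=O)[O:5][CH2:8]1>>C[C:1]([C:7](Br)=[CH2:6])=[CH2:8].O=[C:9]=[O:5]`. The reactant is a six-membered ring. C9 is the carbonyl carbon, bonded to the ring oxygen O5 and to the methylene C6. O5 is bonded in turn to the other methylene, C8. C8 is attached to C1, which carries the methyl group, and C6 is attached to C7, which carries the bromine. C1 and C7 share the ring's double bond.

Now compare the two sides of the arrow. C6-C9 breaks and C8-O5 breaks. C6-C7 rises to a double bond, C1-C8 rises to a double bond, O5-C9 gains double-bond character, and C7-C1 drops to a single bond. As drawn, from left to right, this step is a retro-hetero-Diels-Alder loss of carbon dioxide from a 3,6-dihydro-2-pyranone to a diene.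

So, your question. How high is the saddle point of this step? Where does the count start? What becomes of the number when the geometries stay and the energy method changes? Let us take these one at a time.

We need a convention before any energy means anything: unless something else is named, an energy here is an electronic energy at ωB97M-V/def2-TZVP on geometries from B3LYP-D3(BJ)/def2-SVP in the gas phase, and a barrier is counted from the reactant at its lowest located minimum. On that footing, the calculation arrives at a 46.8 kcal/mol barrier in electronic energy above the reactant at its lowest located minimum at ωB97M-V/def2-TZVP//B3LYP-D3(BJ)/def2-SVP in the gas phase.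

This step has one reactant, and the count can start at two places: its lowest minimum, or the minimum where the path itself ends on the reactant side. The second choice comes out as a 46.9 kcal/mol barrier in electronic energy above the minimum at the reactant end of the path at ωB97M-V/def2-TZVP//B3LYP-D3(BJ)/def2-SVP in the gas phase.

Next, hold the geometries still and change the method. On the geometries optimised at B3LYP-D3(BJ)/def2-SVP, the saddle point's and those of the minima on both sides, the barrier in electronic energy above the reactant at its lowest located minimum in the gas phase comes to 41.3 kcal/mol at B3LYP-D3(BJ)/def2-SVP, 48.4 kcal/mol at M06-2X/def2-TZVP, 49.2 kcal/mol at ωB97X-D/def2-SVP, 46.2 kcal/mol at ωB97X-D/def2-TZVP and 46.8 kcal/mol at ωB97M-V/def2-TZVP.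

Each of these can also be read as a shift against the method that produced the geometries. Here is the comparison of the pairs, taken in turn. Going from B3LYP-D3(BJ)/def2-SVP to M06-2X/def2-TZVP//B3LYP-D3(BJ)/def2-SVP, in electronic energy in the gas phase, raises the barrier, counted from the reactant at its lowest located minimum, by 7.1 kcal/mol. The next shift is of the same kind: going from B3LYP-D3(BJ)/def2-SVP to ωB97X-D/def2-SVP//B3LYP-D3(BJ)/def2-SVP, in electronic energy in the gas phase, raises the barrier, counted from the reactant at its lowest located minimum, by 8.0 kcal/mol. The remaining one completes the set: going from B3LYP-D3(BJ)/def2-SVP to ωB97X-D/def2-TZVP//B3LYP-D3(BJ)/def2-SVP, in electronic energy in the gas phase, raises the barrier, counted from the reactant at its lowest located minimum, by 4.9 kcal/mol.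

Where does the step lead? It ends at the diene `C=C(C)C(=C)Br` and `O=C=O`, and the calculation reports a reaction energy in electronic energy between the minima at the two ends of the path at B3LYP-D3(BJ)/def2-SVP in the gas phase that comes to 1.6 kcal/mol. Beside it stands a reaction energy in electronic energy between the minima at the two ends of the path at ωB97M-V/def2-TZVP//B3LYP-D3(BJ)/def2-SVP in the gas phase that comes to 1.2 kcal/mol.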